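`C=C[C:5](=O)[C:3](=[O:9])[NH:7]O`

Start from the drawing: C5 is a ketone carbon with a vinyl group on it, C3 next to it is a second carbonyl carbon, double-bonded to O9, and N7 on C3 carries one hydrogen and a hydroxyl group, all of it in `C=C[C:5](=O)[C:3](=[O:9])[NH:7]O>>[O+:9]#[C-:3].C=C[C:5](=O)[NH:7]O`.

A carbon-nitrogen bond forms, a carbon-carbon bond breaks, a carbon-nitrogen bond breaks and a carbon-oxygen double bond becomes a triple bond: this pattern the step shares with the other members of its class, steps that start from one molecule, all from a public data set, all recomputed at one level. Membership goes by the changing bonds and by which of them share an atom, not by what else the molecule bears; the largest member has 10 non-hydrogen atoms.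

C3 bears no hydrogen, and its neighbours are C5, N7 and O9. C5 and N7 are each bonded to C3 and to no other reacting atom, which puts them one atom apart along the chain. Both single bonds from C3 to the rest of the molecule break, C3-C5 and N7-C3, and one new bond, N7-C5, joins the two atoms that C3 held apart. O9 is then the sole partner of C3, and C3-O9 rises to a triple bond. At the saddle point three of the four labelled atoms form a ring, with the other labelled atom outside it. One molecule gives two: carbon monoxide, with a formal negative charge on C3 and a formal positive charge on O9, and an amide in which C5 now bears the vinyl group, its oxygen and N7, while N7 bears C5, the hydroxyl group and its hydrogen.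

In this class one molecule passes through the saddle point; level, geometries and harmonic frequencies: B3LYP-D3(BJ)/def2-SVP; an ideal gas, 298.15 K, 1 atm; barriers count from the minimum at the reactant end of the path. From electronic to Gibbs free energy a barrier adds three changes: zero-point energy, thermal enthalpy, and entropy times minus the temperature. The electronic barrier of this step, 65.1 kcal/mol, becomes 62.9 kcal/mol in free energy: the correction amounts to -2.2 kcal/mol. -2.4 kcal/mol is the median correction over 61 of the class's steps, and -3.4 kcal/mol to -1.4 kcal/mol holds four in five of them; the step told here lies inside that range. For a further step of the class: its electronic barrier less 2.4 kcal/mol, margin 1.0 kcal/mol: enough in at least four of five counted steps. On this step the rule predicts 62.7 kcal/mol, the calculation finds 62.9 kcal/mol, 0.2 kcal/mol away, inside the margin.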